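The substituents of this case can be read directly from the drawing. In `N#Cc1ccc([N:5]=[N+:7]=[N-:9])cc1`, N5 bears a benzene ring with a cyano group in the para position, N7 is the central nitrogen with a formal positive charge, and N9 is the terminal nitrogen with a formal negative charge. In `C/[CH:8]=[CH:1]/[N+](=O)[O-]`, C8 and C1 are joined by a double bond; C8 bears a methyl group and C1 bears a nitro group, and each of the two carbons also keeps one hydrogen atom. The reaction as drawn is `N#Cc1ccc([N:5]=[N+:7]=[N-:9])cc1.C/[CH:8]=[CH:1]/[N+](=O)[O-]>>C[C@@H:8]1[N:5](c2ccc(C#N)cc2)[N:7]=[N:9][C@H:1]1[N+](=O)[O-]`. The step drawn here, read from left to right, is a 1,3-dipolar cycloaddition of an azide to an alkene.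

On the right-hand side, N5 is bonded to C8 and N9 to C1, so two bonds form, N5-C8 and N9-C1. C8-C1 and N5-N7 each drop to a single bond. N7-N9 is drawn as a double bond on both sides of the arrow. The methyl group remains on C8, the nitro group on C1 and the aryl ring on N5, which places the aryl-bearing nitrogen beside the methyl-bearing carbon and the terminal nitrogen beside the nitro-bearing carbon. The product holds a five-membered ring of three nitrogen atoms and two carbon atoms. The drawing records the two ends and is silent on the course between them, which the calculation has to supply.

Unless the sentence names something else, read every energy as electronic energy at B3LYP-D3(BJ)/def2-SVP in the gas phase and every barrier as measured from the complex of the two partners. Here by bond order is meant the Wiberg bond order in the IAO basis.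

Where on the path does the transition state lie? For the two bonds N5-C8 and N9-C1, the calculation finds that at 47% of the stretch of the path in which the bonds change, the electronic energy at B3LYP-D3(BJ)/def2-SVP in the gas phase is 22.7 kcal/mol above the complex of the two partners, with N5-C8 at 2.10 Å (bond order 0.35), N9-C1 at 2.16 Å (0.34). The climb to this point comes out as a barrier of 22.7 kcal/mol above the complex of the two partners, in electronic energy at B3LYP-D3(BJ)/def2-SVP in the gas phase. Beside it stands a barrier of 26.6 kcal/mol above the complex of the two partners, in electronic energy at ωB97M-V/def2-TZVP//B3LYP-D3(BJ)/def2-SVP in the gas phase.

How far have the two forming bonds come at the transition state? Early or late is judged here by the bond orders: on average the two forming bonds have come 36% of their way at the transition state (early under 40%, late over 60%), which makes it early; the place on the way, in per cent of the stretch, is a second measure.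

Do N5-C8 and N9-C1 change together along the path, or one after the other? Along the path N5-C8 and N9-C1 change together. The path has a single stage. Taking each bond separately, N5-C8 has made half of its change by 57% of the stretch of the path in which the bonds change, and N9-C1 has made half of its change by 58% of that stretch.

Returning to N5-C8 and N9-C1 at the close of that stretch, the computed path has it that at 100% of the stretch of the path in which the bonds change, the electronic energy at B3LYP-D3(BJ)/def2-SVP in the gas phase is 8.4 kcal/mol below the complex of the two partners, with N5-C8 at 1.57 Å (bond order 0.89), N9-C1 at 1.54 Å (0.95). From the point at 100% of that stretch the energy has 6.4 kcal/mol yet to fall to the minimum at the product end of the path. The calculation assigns the step a reaction energy of -14.8 kcal/mol between the minima at the two ends of the path, in electronic energy at B3LYP-D3(BJ)/def2-SVP in the gas phase.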